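What could the forecaster see, and what could it not? It had the drawn structures, the list of changing bonds, the level and the medium, and it had no number from the calculation. The reaction as drawn is `C[NH:8][CH2:3][N:4](O)[OH:9]>>C[NH:8][N:4](O)[CH2:3][OH:9]`. Reading the labels, a methyl group sits on N8, N8 is joined to C3, and C3 is joined to N4, which bears O9 and a second hydroxyl group. In the product, N8 sits on N4 and O9 sits on C3, while C3 and N4 stay joined. C3-N8 and N4-O9 break, and N4-N8 and C3-O9 form, in a transition state whose reacting atoms make a ring of four atoms.

What should such an exchange cost? The forecaster reasoned that a cyclic array of four atoms should give poor orbital overlap for the exchange of bonds. The forecaster argued that the weak nitrogen-oxygen bond at N4 and the lone pair on N8 should ease that cost somewhat. The forecaster judged the cost against that assistance and committed to one figure for the barrier.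

Where should the transition state sit? The forecaster reasoned that the overall exchange should be near thermoneutral or slightly favourable, so the transition state should be central. As for the lengths, the breaking C3-N8 bond was expected to be stretched well beyond its normal length. The forming C3-O9 bond was expected to be of like length and slightly longer, since the attack by oxygen should be incomplete at that point.

What does the saddle point look like, then? The calculation locates one with a single imaginary frequency of 962i cm-1. The bond that breaks at C3 is the place to begin. The path starts with C3-N8 measuring 1.42 Å at the reactant end of the path. The saddle point carries C3-N8 measuring 1.83 Å at the transition state. The forecast of 1.98 Å for C3-N8 came out 0.15 Å too long, which counts as a hit.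

What of the new bond to oxygen? The path finishes with C3-O9 measuring 1.40 Å at the product end of the path, and the saddle point has C3-O9 measuring 1.90 Å at the transition state. The forecast of 2.05 Å for C3-O9 came out 0.15 Å too long, which counts as a hit.

The two bonds at N4 still need checking. There the path starts with N4-O9 measuring 1.42 Å at the reactant end of the path and finishes with N4-N8 measuring 1.38 Å at the product end of the path. The saddle point has N4-N8 measuring 2.08 Å at the transition state and N4-O9 measuring 2.13 Å.

What measures how far each bond has come? For that, bond orders are Wiberg bond orders in the IAO basis and charges are IAO charges, at B3LYP-D3(BJ)/def2-SVP. In these terms, the bond order of N4-O9 at the transition state, 0.26, is smaller than that of C3-N8, 0.48, and the bond order of N4-N8 at the transition state, 0.41, and that of C3-O9, 0.37, are about the same. C3-N8 stands at 55% of its change in bond order at the transition state, and N4-O9 stands at 78% of its change in bond order. C3-O9 stands at 37% of its change in bond order, and N4-N8 stands at 35% of its change in bond order. On average the four forming and breaking bonds stand at 51% of their change in bond order. The blind forecast that the transition state would be central holds: the transition state is central.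

Is the exchange even across the four bonds? N4-O9 is further along than N4-N8 at the transition state, and at the transition state, N4-O9 is further along than C3-O9. Do the changes come apart into separate events? The path runs in one stage, and along the path N4-O9 changes before C3-O9.

Which motions make up the crossing itself? Of the stretching of the four forming and breaking bonds in the imaginary mode, C3-O9 makes up 44%, and of the stretching of the four forming and breaking bonds in the imaginary mode, C3-N8 makes up 44%. Of the stretching of the four forming and breaking bonds in the imaginary mode, N4-N8 makes up 7%, and of the stretching of the four forming and breaking bonds in the imaginary mode, N4-O9 makes up 6%.

What happens to the charge on the atoms of the ring? The path starts with -0.46 e on O9 at the reactant end of the path and reaches -0.69 e on O9 at the transition state. The matching pair for the carbon is -0.02 e on C3 at the reactant end of the path and 0.05 e on C3 at the transition state.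

What remains is the energy. Barriers are counted from the minimum at the reactant end of the path; unless something else is named they are given in electronic energy, in the gas phase, at ωB97M-V/def2-TZVP//B3LYP-D3(BJ)/def2-SVP. For the overall change, the calculation arrives at a reaction energy in electronic energy between the minima at the two ends of the path at ωB97M-V/def2-TZVP//B3LYP-D3(BJ)/def2-SVP in the gas phase that comes to -11.4 kcal/mol. At this level, the exchange is more favourable than the forecaster expected. The step has to pass an 84.1 kcal/mol barrier in electronic energy above the minimum at the reactant end of the path at ωB97M-V/def2-TZVP//B3LYP-D3(BJ)/def2-SVP in the gas phase. The blind forecast of 42.0 kcal/mol for the barrier in electronic energy above the minimum at the reactant end of the path at ωB97M-V/def2-TZVP//B3LYP-D3(BJ)/def2-SVP in the gas phase came out 42.1 kcal/mol too low.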